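I start with what the forecaster could see. It had the two structures, the list of bonds that change, the level and the medium. It had no energy, no distance and no bond order from any calculation. I put myself in the same seat and read the drawing.

The reactant is `C[O:5][C:9](C)(N)[C:6]#[N:8]`. C9 is a quaternary carbon. It carries a methyl group, an amino group, the methoxy oxygen O5 and the cyano carbon C6. The product is `C[O:5][C:6]1=[N:8][C:9]1(C)N`. There O5 sits on C6, and N8 is tied to C9, so a ring of three atoms has closed. I go through the bonds one by one. C9-O5 breaks. O5-C6 forms. C9-N8 forms. The reacting atoms C9, O5, C6 and N8 make a ring of four atoms at the transition state.

Now the forecaster's reasoning. The forecaster pictured one compact four-centre shift of the methoxy group, and it reasoned that such a shift should cost a lot. It thought that the amino and methyl groups on C9 would support positive character there while the oxygen leaves. The forecaster reasoned that this help should ease the climb somewhat, but it thought that bending the linear cyano group into the small ring would weigh more. The forecaster judged the barrier to be high on those grounds. It expected the product to lie above the reactant in energy, so the transition state should look like the product and come late. In such a transition state the forecaster expected the bond from C9 to O5 to be stretched strongly. It expected the new bond from O5 to C6 to be largely made but still long.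

That is the forecast. I turn to the calculation and take geometry before energy.

I begin with the leaving oxygen. The calculation gives a C9-O5 distance of 1.42 Å at the reactant end of the path. At the saddle point it gives a C9-O5 distance of 2.17 Å at the transition state. On this length: the forecast of 1.98 Å for C9-O5 was 0.19 Å too short.

Next the bond that catches the oxygen. The calculation gives an O5-C6 distance of 1.72 Å, against an O5-C6 distance of 1.32 Å at the product end of the path. On this length: the blind forecast of 1.85 Å for O5-C6 at the transition state was 0.13 Å too long, which counts as a hit.

Then the ring bond. The calculation puts a C9-N8 distance of 2.51 Å, against a C9-N8 distance of 1.60 Å at the product end of the path.

What moves at the saddle point? The calculation finds a single imaginary frequency of 322i cm-1. Within that mode, O5-C6 makes up 94% of the stretching of the three forming and breaking bonds in the imaginary mode.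

Distances are one measure. Bond orders are the other, and I need a convention for them: by bond order is meant the Wiberg bond order in the IAO basis, by charge the IAO charge, at B3LYP-D3(BJ)/def2-SVP. I ask how far each bond has come. For the breaking bond, C9-O5 has covered 83% of the way to its product bond order at the transition state. For the bond to the cyano carbon, O5-C6 has covered 40% of the way to its product bond order. For the ring closure, C9-N8 has covered 4% of the way to its product bond order. The calculation also shows C6-N8 with a bond order of 2.45. Over the set, on average the three forming and breaking bonds stand at 42% of their change in bond order. On the place of the transition state along the path: the blind forecast that the transition state would be late does not hold: the transition state is central.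

The charges come next. On the oxygen the calculation gives -0.40 e on O5 at the reactant end of the path and -0.52 e on O5 at the transition state. On the nitrogen it gives -0.22 e on N8 at the reactant end of the path and -0.42 e on N8 at the transition state.

Only the energies remain. The convention comes before them: the level is ωB97M-V/def2-TZVP//B3LYP-D3(BJ)/def2-SVP in the gas phase and the energies are given in electronic energy, unless something else is named; a barrier is counted from the minimum at the reactant end of the path. For the two ends of the path the calculation gives a reaction energy in electronic energy between the minima at the two ends of the path at ωB97M-V/def2-TZVP//B3LYP-D3(BJ)/def2-SVP in the gas phase that comes to 27.8 kcal/mol. How high is the climb? The calculation gives a barrier in electronic energy above the minimum at the reactant end of the path at ωB97M-V/def2-TZVP//B3LYP-D3(BJ)/def2-SVP in the gas phase that comes to 58.3 kcal/mol. On the barrier: the blind forecast of 58.0 kcal/mol for the barrier in electronic energy above the minimum at the reactant end of the path at ωB97M-V/def2-TZVP//B3LYP-D3(BJ)/def2-SVP in the gas phase was 0.3 kcal/mol too low, which counts as a hit.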